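Question: for the cycloaddition `Cl/[CH:8]=[CH:9]\[CH:4]=[CH2:5].CO[C:3]1=[CH:2]CCC1=O>>CO[C@@:3]12C(=O)CC[C@@H:2]1[CH2:5][CH:4]=[CH:9][C@H:8]2Cl`, how high is the barrier at the level of the geometry, and what does each further level give on the same structures?

The bonds change within a ring of six reacting atoms at the saddle point: C5, C4, C9 and C8 of the chlorodiene `Cl/[CH:8]=[CH:9]\[CH:4]=[CH2:5]`, and C3 and C2 of the cyclopentenone `CO[C:3]1=[CH:2]CCC1=O`. The shape of this transition state is endo. Reading the drawn structures, two bonds form. C5-C2 forms between the unsubstituted methylene end of the diene and the ring carbon that bears a hydrogen. C8-C3 forms between the chlorine-bearing carbon and the carbon that bears the methoxy group and stands next to the carbonyl carbon. Inside the diene, C5-C4 drops to a single bond and C9-C8 drops to a single bond, while C4-C9 rises to a double bond. In the enone, C2-C3 drops to a single bond. The product `CO[C@@:3]12C(=O)CC[C@@H:2]1[CH2:5][CH:4]=[CH:9][C@H:8]2Cl` is a cyclohexene fused to the five-membered ketone ring along the C2 and C3 edge, with chlorine on C8 beside the carbon that holds the methoxy group.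

The structures tell which bonds change; they give no height for the climb. How high is the barrier, and what energy does the step set free? A convention comes first: the level is B3LYP-D3(BJ)/def2-SVP in the gas phase and the energies are given in electronic energy, unless something else is named; a barrier is counted from the separated molecules. For the geometry's own level the answer is a barrier in electronic energy above the separated molecules at B3LYP-D3(BJ)/def2-SVP in the gas phase that comes to 16.3 kcal/mol. The calculation also finds a reaction energy of -36.9 kcal/mol in electronic energy between the separate, relaxed molecules of the two sides at B3LYP-D3(BJ)/def2-SVP in the gas phase.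

What becomes of these two numbers when the optimised saddle point and minima are kept and only the level of the energy is exchanged? Take the exchange of the basis set to begin with. A single point on each structure yields a barrier in electronic energy above the separated molecules at B3LYP-D3(BJ)/6-31G(d)//B3LYP-D3(BJ)/def2-SVP in the gas phase that comes to 17.5 kcal/mol, so that going from B3LYP-D3(BJ)/def2-SVP to B3LYP-D3(BJ)/6-31G(d)//B3LYP-D3(BJ)/def2-SVP, in electronic energy in the gas phase, raises the barrier, counted from the separated molecules, by 1.2 kcal/mol. The companion value is a reaction energy of -36.7 kcal/mol in electronic energy between the separate, relaxed molecules of the two sides at B3LYP-D3(BJ)/6-31G(d)//B3LYP-D3(BJ)/def2-SVP in the gas phase.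

Next the basis set of the geometry is retained and the functional is exchanged. The result is a barrier in electronic energy above the separated molecules at PBE0-D3(BJ)/def2-SVP//B3LYP-D3(BJ)/def2-SVP in the gas phase that comes to 15.1 kcal/mol; going from B3LYP-D3(BJ)/def2-SVP to PBE0-D3(BJ)/def2-SVP//B3LYP-D3(BJ)/def2-SVP, in electronic energy in the gas phase, lowers the barrier, counted from the separated molecules, by 1.2 kcal/mol. Beside it stands a reaction energy of -45.3 kcal/mol in electronic energy between the separate, relaxed molecules of the two sides at PBE0-D3(BJ)/def2-SVP//B3LYP-D3(BJ)/def2-SVP in the gas phase.

The remaining level differs in both respects. Here the single points deliver a barrier in electronic energy above the separated molecules at ωB97X-D/6-311+G(d,p)//B3LYP-D3(BJ)/def2-SVP in the gas phase that comes to 25.2 kcal/mol, with a reaction energy of -38.8 kcal/mol in electronic energy between the separate, relaxed molecules of the two sides at ωB97X-D/6-311+G(d,p)//B3LYP-D3(BJ)/def2-SVP in the gas phase. Against the starting value, going from B3LYP-D3(BJ)/def2-SVP to ωB97X-D/6-311+G(d,p)//B3LYP-D3(BJ)/def2-SVP, in electronic energy in the gas phase, raises the barrier, counted from the separated molecules, by 8.9 kcal/mol.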